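In the reaction as drawn, `C(#CCn1c2ccccc2cc(c1=O)[CH:8]=[O:6])c1ccc(OC)cc1.C1(C)=C(C)N([C:3]S1)C.CO>>C[n+]1c(c(C)s[c:3]1[C@@H:8]([O-:6])c1c(=O)n(c2c(c1)cccc2)CC#Cc1ccc(cc1)OC)C.CO`, the aldehyde carbon C8 of the substrate carries one hydrogen and is double-bonded to O6, and it stands on a ring carbon next to the ring carbonyl. The nitrogen of that ring bears a side chain with a carbon-carbon triple bond and a methoxyphenyl group. In the trimethylthiazolylidene, C3 sits in a five-membered ring between sulfur and a nitrogen bearing a methyl group, and the two remaining ring carbons each carry a methyl group. The methanol appears unchanged on both sides.

What happens here is an addition of an N-heterocyclic carbene to an aldehyde, with methanol beside the oxygen.

Between the two sides, C8-C3 forms and C8-O6 drops to a single bond. In the product, O6 carries a formal negative charge and the nitrogen of the thiazole ring a formal positive one.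

From the structures one would expect C8 to be fairly electrophilic, since it lies on a conjugated ring position next to the ring carbonyl. The forecaster reasoned that the carbene should be a strong nucleophile and that both points should favour an easy addition. Charge separation in the gas phase should be costly, because nothing would screen the growing charges. The methanol would be the only help, and its hydroxyl group should support O6 increasingly as charge builds. The forecaster expected the free energy correction to add a little to the electronic barrier. The adduct should be only marginally stable in the gas phase, so the transition state should lie somewhat late yet well before full bonding.

The geometry of the saddle point comes next. Bond orders are Wiberg values, taken from GFN2-xTB. The optimised structure has C8-C3 of length 2.12 Å in the transition state and a bond order of 0.34 for C8-C3. The carbon-oxygen bond of the aldehyde shows a bond order of 1.58 for C8-O6. The drawn product has C8-C3 measuring 1.53 Å in the path's last minimum. On the forming bond, the blind forecast of 2.05 Å for C8-C3 at the transition state proved 0.07 Å too short.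

The energies remain. Gas-phase free energy (low modes after Grimme, at 298 K and 1 atm) is meant, counted from the minimum at the start of the path; in that minimum the molecules form a single complex. The neural network potential OrbMol v2 gave geometries and energies. The potential stands in for ωB97M-V/def2-TZVPD. Electronic energies were corrected by a small network trained on related steps at the potential's target DFT level. This step has an activation barrier of 4.5 kcal/mol. The blind guess of 10.0 kcal/mol for the barrier proved 5.5 kcal/mol too high. The step as a whole has an energy change of -6.4 kcal/mol from start to end of the path, where the products stay together as one complex. At this level, and counted from the starting complex, the adduct is more stable than the forecaster expected. The barrier starts from a single conformer and arrangement of the partners, and a lower one may exist. A hydrogen bond that is not drawn joins a hydroxyl hydrogen of the methanol to O6 at all three points. The correction enters the electronic energy only, and the thermal terms are the potential's own.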